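How far along its path does the saddle point of this step lie, and does the step go with others of its kind?

Start with what the drawing gives you, the groups on and next to the reacting atoms: `FC(F)(F)[C:5]#[N+:7][O-:6].C[C@H](Br)[CH:3]=[O:1]>>C[C@H](Br)[C@H:3]1[O:6][N:7]=[C:5](C(F)(F)F)[O:1]1`. In the nitrile oxide `[O-:6][N+:7]#[C:5]C(F)(F)F`, C5 carries a trifluoromethyl group and is bonded on its other side to N7. Beyond N7 stands O6, the end of the chain. N7 has the formal positive charge and O6 the formal negative charge. In the aldehyde `C[C@H](Br)[CH:3]=[O:1]`, C3 carries one hydrogen, the double bond to O1, and a neighbouring carbon. That neighbour holds a bromine atom, a methyl group and a hydrogen, and it is drawn as a stereocentre. The bromine therefore stands next to a reacting atom, one carbon away from C3, and the methyl group stands on that same carbon. O1 and O6 carry no substituent of their own.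

As drawn, from left to right, this step is a 1,3-dipolar cycloaddition of a nitrile oxide to a carbonyl group.

Now read the two sides of the arrow against each other. Two new bonds form: C5-O1 joins the carbon of the nitrile oxide to the carbonyl oxygen, and O6-C3 joins the end oxygen of the nitrile oxide to the carbonyl carbon. O1-C3 drops to a single bond. C5-N7, drawn triple in the nitrile oxide, is drawn double in the product. No bond breaks outright.

The product `C[C@H](Br)[C@H:3]1[O:6][N:7]=[C:5](C(F)(F)F)[O:1]1` is a five-membered ring, running C3, O6, N7, C5, O1, and it carries no formal charges. The trifluoromethyl group stays on C5, which is now bonded to O1 and N7. C3 now holds two ring oxygens, its hydrogen and the carbon with the bromine, and it is drawn as a new stereocentre. The carbon with the bromine is drawn alike on both sides, and none of its bonds is among those that change.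

At the saddle point the reacting atoms form a ring of five atoms. The path was followed from there down to both ends, and the question to put to it is how far the two new bonds have come at that point.

Counted from the complex of the two partners, the energies are electronic, at B3LYP-D3(BJ)/def2-SVP in the gas phase; how far a bond has come is measured by the share made of its change in Wiberg bond order from end to end of the path. The step has a barrier of 17.4 kcal/mol and a reaction energy of -28.3 kcal/mol. The saddle point in numbers: C5-O1 1.91 Å (bond order 0.34) and O6-C3 2.23 Å (bond order 0.26). On the mean the two forming bonds have come 29% of their way at the saddle point; the 50 steps of its class computed alike show a median of 30%, eight of ten between 27% and 31%: this step lies inside that span. Halved at the median of their reaction energies, -28.4 kcal/mol, these steps show a median of 29% at the saddle points of the more downhill half and of 31% in the other half: in this class the bonds have come less far at the saddle points of the more downhill steps; this step is of the less downhill half. Its class beside two others computed alike, in the order of their median reaction energies; each gives that median and the median of how far the bonds have come at the saddle points: a gas-phase four-centre addition of a single alcohol molecule across the two carbons of a ketene, 30 steps: -38.7 kcal/mol, 46%; this step's class, 50 steps: -28.4 kcal/mol, 30%; a loss of carbon monoxide from a pyrrole-2,3-dione to an imidoylketene, 182 steps: +37.8 kcal/mol, 74%. Within 3 points of the median of this step's class: there lie eight of ten or more of its steps, and so much a next step of the class has to allow for; less far the more downhill that next step is. This step's reaction energy is better taken from ωB97M-V/def2-TZVP, which on the same geometries gives -38.7 kcal/mol. At ωB97M-V/def2-TZVP the median reaction energy for this step's class would be about -38 kcal/mol in place of -28.4 kcal/mol. At ωB97M-V/def2-TZVP the median reaction energy for the loss of carbon monoxide from a pyrrole-2,3-dione to an imidoylketene would be about +29 kcal/mol in place of +37.8 kcal/mol.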